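Two bonds have to be made in `Cl[C:2]([CH:5]=[CH2:6])=[CH2:9].c1ccc([C:3](c2ccccc2)=[S:4])cc1>>Cl[C:2]1=[CH:5][CH2:6][C:3](c2ccccc2)(c2ccccc2)[S:4][CH2:9]1`: C6-C3 and C9-S4. As drawn, from left to right, this step is a hetero-Diels-Alder reaction of a diene with a thiocarbonyl compound. The diene `[CH2:6]=[CH:5][C:2](=[CH2:9])Cl` is an open chain of four carbons: C9 is double-bonded to C2, C2 is single-bonded to C5, and C5 is double-bonded to C6. Its one substituent, a chlorine atom, stands on the inner carbon C2; C5 bears one hydrogen, and the two chain ends C6 and C9 are methylene groups. The thiocarbonyl compound `[S:4]=[C:3](c1ccccc1)c1ccccc1` has a carbon-sulfur double bond, C3-S4, with two phenyl groups on C3 and no substituent on S4. On the diene side, C2-C9 drops to a single bond and C6-C5 drops to a single bond, while C5-C2 rises to a double bond. On the other side, C3-S4 drops to a single bond. The product `Cl[C:2]1=[CH:5][CH2:6][C:3](c2ccccc2)(c2ccccc2)[S:4][CH2:9]1` contains a new six-membered ring with sulfur as its one heteroatom and C2-C5 as its one double bond. In that ring, C3 bears its two phenyl groups and has single bonds to S4 and C6, S4 is a sulfide bridge between C3 and C9, and the chlorine stands on an alkene carbon. Barriers from the separated molecules, in electronic energy, in the gas phase, on geometries optimised at B3LYP-D3(BJ)/def2-SVP. The barrier of this step: 9.1 kcal/mol at B3LYP-D3(BJ)/def2-SVP; 16.3 kcal/mol at ωB97M-V/def2-TZVP; the move, +7.2 kcal/mol. In its class 148 steps are computed alike, median move +6.1 kcal/mol; eight of ten are found in the span from +3.9 kcal/mol to +7.2 kcal/mol: this step lies at the upper edge of that span. On a next step computed alike the B3LYP-D3(BJ)/def2-SVP barrier and the class's median together estimate the barrier that ωB97M-V/def2-TZVP would give, allowance 2.2 kcal/mol: of the steps counted, eight of ten or more bear that out. For this step the sum of 9.1 kcal/mol and the median is 15.2 kcal/mol; the barrier at ωB97M-V/def2-TZVP is 16.3 kcal/mol, 1.1 kcal/mol away, within the allowance; without the median the distance is 7.2 kcal/mol. This step is one of the 148 steps counted.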